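The reactant end of the path holds two partners, `O=C(C(F)(F)F)[C:6]1=[CH:4][CH2:12][CH2:5][CH:8]=[CH:1]1` and `C[C:13]#[C:11]C`. The whole change is drawn as `O=C(C(F)(F)F)[C:6]1=[CH:4][CH2:12][CH2:5][CH:8]=[CH:1]1.C[C:13]#[C:11]C>>O=C(C(F)(F)F)[c:6]1[cH:4][cH:12][cH:5][cH:8][cH:1]1.C/[CH:13]=[CH:11]\C`. The step drawn here, read from left to right, is a transfer of two hydrogens from a cyclohexadiene to an alkyne, drawn as one step.

The ring partner is a six-membered carbon ring. C6 carries the trifluoroacetyl group and is double-bonded to C4; C8 is double-bonded to C1, and C1 closes the ring back to C6. Between these two double bonds lie C12 and C5, neighbours in the ring, two saturated carbons that each bear two hydrogens. One hydrogen on each moves and is named here after its carbon: H12 on C12, H5 on C5. The other partner is an alkyne, with a triple bond between C13 and C11 and a methyl group on each of these carbons. The drawing requires that H12-C12 and C5-H5 break and that H12-C13 and H5-C11 form. Two hydrogens thus leave adjacent ring carbons and land on the two carbons of one triple bond. The ring partner ends as a benzene ring, `O=C(c1ccccc1)C(F)(F)F`, which still bears the same group. The alkyne ends as an alkene, `C/C=C\C`, with its two methyl groups on the same side of the double bond.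

Energies and bond orders come in next. What follows is electronic energy at B3LYP-D3(BJ)/def2-SVP in the gas phase, with each barrier counted from the complex of the two partners, wherever nothing else is named. By bond order is meant the Wiberg bond order in the IAO basis.

Attention goes to H12 and H5, each lying between the ring carbon that holds it and the alkyne carbon assigned to it in the drawing. 2% into the stretch of the path in which the bonds change, the electronic energy at B3LYP-D3(BJ)/def2-SVP in the gas phase stands at 16.1 kcal/mol above the complex of the two partners; H12-C13 is 1.93 Å long (bond order 0.05), H5-C11 is 2.00 Å long (0.04), H12-C12 is 1.11 Å long (0.86), C5-H5 is 1.10 Å long (0.89).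

Where on this path does the transition state lie? The transition state lies at 41% of the stretch of the path in which the bonds change. The calculation assigns this point a 31.0 kcal/mol barrier above the complex of the two partners, in electronic energy at B3LYP-D3(BJ)/def2-SVP in the gas phase. Beside it stands a 40.0 kcal/mol barrier above the complex of the two partners, in electronic energy at ωB97M-V/def2-TZVP//B3LYP-D3(BJ)/def2-SVP in the gas phase.

How far have the four forming and breaking bonds moved at this point? At the transition state the four forming and breaking bonds stand, on average, at 36% of their change in bond order; under 40% counts as early and over 60% as late, so it is early; the per cent of the stretch measures something else, the place on the way. How do the bond being lost and the bond being made compare at H12? H12-C12 and H12-C13 are about equally far along at the transition state. And at H5? At the transition state, C5-H5 and H5-C11 are about equally far along.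

Do the bonds change together or one after the other? Along the path H12-C13 and H5-C11 change together, and along the path H12-C12 and C5-H5 change together. Where does each of the two new bonds reach the midpoint of its change? H12-C13 reaches half of its change at 44% of the stretch of the path in which the bonds change, and H5-C11 reaches half of its change at 48% of that stretch. And the two bonds that break? H12-C12 reaches half of its change at 43% of that stretch, and C5-H5 reaches half of its change at 47% of that stretch. The path has a single stage.

The next look goes to C12 and C5 on the ring side and to C13 and C11 on the alkyne side. 98% into the stretch of the path in which the bonds change, the electronic energy at B3LYP-D3(BJ)/def2-SVP in the gas phase stands at 16.0 kcal/mol below the complex of the two partners; H12-C13 is 1.09 Å long (bond order 0.89), H5-C11 is 1.09 Å long (0.89), H12-C12 is 1.90 Å long (0.04), C5-H5 is 1.91 Å long (0.05). The path goes on beyond the point at 98% of that stretch: the energy there is still 31.7 kcal/mol above the minimum at the product end of the path. The step as a whole has a reaction energy that comes to -47.7 kcal/mol between the minima at the two ends of the path, in electronic energy at B3LYP-D3(BJ)/def2-SVP in the gas phase.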